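`O=[C:6]1[CH2:3][CH:8]=[CH:1][C@@H:2](c2ccccn2)[O:7]1>>O=[C:6]=[O:7].c1ccc(/[CH:2]=[CH:1]\[CH:8]=[CH2:3])nc1`

`O=[C:6]1[CH2:3][CH:8]=[CH:1][C@H:2](C2CCCC2)[O:7]1>>O=[C:6]=[O:7].C1CCC(/[CH:2]=[CH:1]\[CH:8]=[CH2:3])C1`

Read from left to right, both reactions drawn here are of one class: each is a retro-hetero-Diels-Alder loss of carbon dioxide from a 3,6-dihydro-2-pyranone to a diene.

The 2-pyridyl member and the cyclopentyl member share the same ring: six atoms, one of them an oxygen, with an ester group built into it. Walk round it from the carbonyl carbon. C6 carries the carbonyl oxygen and is bonded to the ring oxygen O7 and to the methylene carbon C3. C3 is bonded to C8, C8 is double-bonded to C1, C1 is bonded to C2, and C2 is bonded to O7.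

In both reactions two bonds break, C3-C6 and C2-O7, and the ring comes apart into two molecules. Nothing forms between atoms that were apart. In the same step C3-C8, C1-C2 and O7-C6 each rise to a double bond, and C8-C1 drops to a single bond.

The one group that changes is the substituent on C2. In the 2-pyridyl member it is a six-membered ring of five carbons and one nitrogen, attached through the ring carbon next to that nitrogen. In the cyclopentyl member it is a saturated five-membered carbon ring. C2 is one end of the breaking C2-O7 bond, so the group sits directly on a reacting atom.

Each member gives carbon dioxide, made up of C6, O7 and the carbonyl oxygen, and a diene with the chain C3, C8, C1, C2, which carries the group at its C2 end.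

At 1.0 kcal/mol or less a gap counts as too close to call; the barriers are given in electronic energy, in the gas phase; one set of geometries, from B3LYP-D3(BJ)/def2-SVP, serves both levels; both members' barriers are counted from the reactant at its lowest located minimum.

For the 2-pyridyl member the barrier at B3LYP/def2-SVP is 41.9 kcal/mol, for the cyclopentyl member it is 43.3 kcal/mol; the gap is 1.4 kcal/mol, and the lower barrier is the 2-pyridyl member's.

The 2-pyridyl member comes to a barrier of 40.1 kcal/mol at B3LYP-D3(BJ)/def2-SVP, the cyclopentyl member to one of 43.4 kcal/mol: the 2-pyridyl member has the lower barrier, by 3.3 kcal/mol.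

Between B3LYP/def2-SVP and B3LYP-D3(BJ)/def2-SVP the two barriers move by -1.8 kcal/mol (the 2-pyridyl member) and +0.1 kcal/mol (the cyclopentyl member); the gap, the cyclopentyl member's barrier less the 2-pyridyl member's, goes from +1.4 kcal/mol to +3.3 kcal/mol: a move of 1.9 kcal/mol.

Taking the counted pairs of the class together, 387 pairs of 306 reactions, the sizes of the moves have these medians: 0.9 kcal/mol for a barrier, 0.4 kcal/mol for a gap; for eight of ten gaps the move is 1.0 kcal/mol or less; 253 of the pairs have a gap that is called at B3LYP/def2-SVP: at B3LYP-D3(BJ)/def2-SVP the order is kept in 236 of these, turned round in none and too close to call in 17; this pair is among those counted.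

Where a further pair of the class comes in, take the gap at B3LYP/def2-SVP as the estimate of the gap at B3LYP-D3(BJ)/def2-SVP, usually to within 1.0 kcal/mol; a single barrier is another matter: its median move, 0.9 kcal/mol, is at least twice the gap's, 0.4 kcal/mol; the 1.0 kcal/mol comes from the spread of the gaps' moves and says nothing of the error of either level.

This pair's own move of the gap, 1.9 kcal/mol, lies beyond the 1.0 kcal/mol that covers eight cases of ten; the 2-pyridyl member has the lower barrier at B3LYP/def2-SVP and at B3LYP-D3(BJ)/def2-SVP alike: the order holds.

How often such an estimate holds was counted on some computed cases of the class; for further cases it may hold less often.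

On the same geometries the more reliable ωB97M-V/def2-TZVP gives barriers of 48.7 kcal/mol for the 2-pyridyl member and 49.7 kcal/mol for the cyclopentyl member. By those values the two barriers are too close to rank.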